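Bonds to track in `C[O:3][C@@:8]1(CC(F)(F)F)[N:6]=[N:4]1>>C[O:3][C:8]CC(F)(F)F.[N:6]#[N:4]`: C8-N6 and C8-N4 break, and these are the two bonds the step has to sever. The step drawn here, read from left to right, is a loss of dinitrogen from a diazirine to a carbene.

The left side is one neutral molecule, `C[O:3][C:8]1(CC(F)(F)F)[N:6]=[N:4]1`. Its three-membered ring is made of C8, N6 and N4. N6 and N4 are joined to each other by a double bond, and each is joined to C8 by a single bond. Neither nitrogen carries a substituent: each has C8 and the other nitrogen as its neighbours, and those are all its neighbours.

C8 is the one carbon of the ring and carries four bonds, two inside the ring and two to substituents. One substituent is a methoxy group, attached through O3, whose second bond goes to a methyl carbon. The other is a trifluoroethyl group: a methylene carbon bonded to C8, with a trifluoromethyl group on that methylene. The methyl carbon, the methylene carbon and the fluorines stand the same on both sides of the arrow.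

C8-N6 and C8-N4 are both ring bonds, and the ring is gone once they have broken. The right side is two molecules, both neutral as drawn. N6 and N4 leave as the free molecule `[N:6]#[N:4]`, where N6-N4 is a triple bond. The carbene `C[O:3][C:8]CC(F)(F)F` is the other molecule, and its C8 now bears two bonds, one to O3 and one to the methylene carbon. O3-C8 is drawn as a single bond on both sides.

In this class one molecule passes through the saddle point; level, geometries and harmonic frequencies: B3LYP-D3(BJ)/def2-SVP; an ideal gas, 298.15 K, 1 atm; barriers count from the reactant at its lowest located minimum. From electronic to Gibbs free energy a barrier adds three changes: zero-point energy, thermal enthalpy, and entropy times minus the temperature. In electronic energy 28.0 kcal/mol, in free energy 26.8 kcal/mol: this reaction's correction comes to -1.2 kcal/mol. Four in five of 53 counted reactions of the class show a correction from -2.8 kcal/mol to -1.3 kcal/mol, median -2.1 kcal/mol; here it lies over that range. Among these reactions a correction of -2.1 kcal/mol brought the electronic barrier to the one in free energy, within a margin of 0.8 kcal/mol, in at least four cases in five. For this reaction the median correction gives 25.9 kcal/mol, the computed barrier 26.8 kcal/mol: a gap of 0.9 kcal/mol, outside the margin.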